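Let us put the whole step on the board, with its labels: `Fc1c(F)c(F)c(-c2ccc[n:9]c2)c(F)c1F.C[C:7](=[O:4])[O:1][OH:5]>>Fc1c(F)c(F)c(-c2ccc[n+:9]([O-:5])c2)c(F)c1F.C[C:7]([OH:4])=[O:1]`. Now we go through the bonds. N9-O5 forms, H5-O4 forms, O5-H5 breaks and O5-O1 breaks. Two bonds are made and two are lost, and each of the four touches O5 or H5. Read from the drawing, O5 leaves O1 and ends on N9, which carries a positive formal charge in the product while O5 carries a negative one. H5 leaves O5 and ends on O4. In the same step C7-O4 drops to a single bond and O1-C7 rises to a double bond. The six-membered nitrogen ring keeps its link to the ring with five fluorines, and that second ring is drawn alike on both sides.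

The step drawn here, read from left to right, is an oxidation of a pyridine at nitrogen to its N-oxide by a peracid.

We have a saddle point for this step, with the minima on both sides, optimised at B3LYP-D3(BJ)/def2-SVP. Every other level we write down is a single point on those geometries. So here are our questions. How high is the barrier at each level? How large is the reaction energy at each? And by how much, and in which direction, does each of the other levels differ from the geometry's own?

The level is B3LYP-D3(BJ)/def2-SVP in the gas phase and the energies are given in electronic energy, unless something else is named; a barrier is counted from the separated molecules.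

We start the column of barriers with the geometry's own level, which gives a 13.7 kcal/mol barrier at B3LYP-D3(BJ)/def2-SVP in the gas phase, in electronic energy, above the separated molecules. Beneath it we write a 16.4 kcal/mol barrier at B3LYP/6-31G(d)//B3LYP-D3(BJ)/def2-SVP in the gas phase, in electronic energy, above the separated molecules. We take the next functional name with one basis set and then the other. The calculation has a 22.1 kcal/mol barrier at ωB97X-D/def2-SVP//B3LYP-D3(BJ)/def2-SVP in the gas phase, in electronic energy, above the separated molecules. The second basis set brings a 23.5 kcal/mol barrier at ωB97X-D/def2-TZVP//B3LYP-D3(BJ)/def2-SVP in the gas phase, in electronic energy, above the separated molecules. The column closes with a 27.9 kcal/mol barrier at M06-2X/def2-TZVP//B3LYP-D3(BJ)/def2-SVP in the gas phase, in electronic energy, above the separated molecules.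

Now a second column, for the reaction energies, in the same order of levels. The geometry's own level gives a reaction energy of -24.6 kcal/mol at B3LYP-D3(BJ)/def2-SVP in the gas phase, in electronic energy, between the separate, relaxed molecules of the two sides. Next comes a reaction energy of -21.1 kcal/mol at B3LYP/6-31G(d)//B3LYP-D3(BJ)/def2-SVP in the gas phase, in electronic energy, between the separate, relaxed molecules of the two sides. Then we write a reaction energy of -24.6 kcal/mol at ωB97X-D/def2-SVP//B3LYP-D3(BJ)/def2-SVP in the gas phase, in electronic energy, between the separate, relaxed molecules of the two sides. The line beneath it holds a reaction energy of -23.6 kcal/mol at ωB97X-D/def2-TZVP//B3LYP-D3(BJ)/def2-SVP in the gas phase, in electronic energy, between the separate, relaxed molecules of the two sides. The column closes with a reaction energy of -22.4 kcal/mol at M06-2X/def2-TZVP//B3LYP-D3(BJ)/def2-SVP in the gas phase, in electronic energy, between the separate, relaxed molecules of the two sides.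

Back to the barriers, and to our last question, taking each level against the geometry's own. We begin with the second line of the first column: from B3LYP-D3(BJ)/def2-SVP to B3LYP/6-31G(d)//B3LYP-D3(BJ)/def2-SVP the barrier, counted from the separated molecules, rises by 2.7 kcal/mol; both barriers are in electronic energy in the gas phase. On the third line, from B3LYP-D3(BJ)/def2-SVP to ωB97X-D/def2-SVP//B3LYP-D3(BJ)/def2-SVP the barrier, counted from the separated molecules, rises by 8.4 kcal/mol; both barriers are in electronic energy in the gas phase. On the fourth line, from B3LYP-D3(BJ)/def2-SVP to ωB97X-D/def2-TZVP//B3LYP-D3(BJ)/def2-SVP the barrier, counted from the separated molecules, rises by 9.8 kcal/mol; both barriers are in electronic energy in the gas phase. And on the closing line of the column, from B3LYP-D3(BJ)/def2-SVP to M06-2X/def2-TZVP//B3LYP-D3(BJ)/def2-SVP the barrier, counted from the separated molecules, rises by 14.2 kcal/mol; both barriers are in electronic energy in the gas phase.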